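`C[C:3](N[O:6][CH:4]=O)=[CH2:2]`

Reading off the drawing: C3 carries a methyl group and a nitrogen and is double-bonded to C2, a bare methylene end, while O6 sits on that same nitrogen and carries the formyl group, whose carbon is C4: `C[C:3](N[O:6][CH:4]=O)=[CH2:2]>>C[C@:3]1([CH2:2][CH:4]=O)N[O:6]1`. In this step a carbon-carbon bond forms, a carbon-oxygen bond forms, a carbon-oxygen bond breaks and a carbon-carbon double bond becomes a single bond; the steps of its class, steps that start from one molecule, taken from a public data set and computed anew, all share this pattern of bonds between the same elements. Of a structure only the changing bonds, and which of them have an atom in common, decide on membership; 10 non-hydrogen atoms is the largest member's size. The reactant is a single open chain, the formate ester of a hydroxylamine whose nitrogen also bears an alkenyl group and one hydrogen. The formyl group travels from O6 to C2: C4-O6 breaks and C4-C2 forms. O6 in turn binds C3, with C3-O6 as a new bond, and C3-C2 drops to a single bond. At the saddle point C2, C3, O6 and C4 make a ring of four atoms. New in the product is a three-membered ring of C3, the nitrogen and O6. C3 there bears the methyl group and the methylene C2, which links it to C4, now an aldehyde carbon. On geometries from B3LYP-D3(BJ)/def2-SVP throughout: electronic energies in the gas phase, with barriers from the minimum at the reactant end of the path. At B3LYP/def2-SVP this step's barrier is 66.4 kcal/mol, at B3LYP-D3(BJ)/def2-SVP 65.4 kcal/mol: a move by -1.0 kcal/mol. Its class, 125 steps computed alike, has a median of -0.6 kcal/mol for that change, with eight of ten from -1.5 kcal/mol to +0.1 kcal/mol: this step lies inside that span. A median move of -0.6 kcal/mol is less than the scatter around it: the allowance counts for more than the median; what carries over to a next step computed alike is the barrier at B3LYP/def2-SVP plus the class's median, with an allowance of 0.9 kcal/mol, as an estimate of the barrier at B3LYP-D3(BJ)/def2-SVP: it held in eight of ten or more of these steps. On this step itself the barrier at B3LYP/def2-SVP lies 1.0 kcal/mol from the one at B3LYP-D3(BJ)/def2-SVP; the median added brings it to 65.8 kcal/mol, 0.4 kcal/mol away: within the allowance. The 125 steps counted include this step.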